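In `C[C:9](=[CH2:8])[CH:5]=[O:4].c1coc([CH:3]=[CH2:2])c1>>C[C:9]1=[CH:5][O:4][C@H:3](c2ccco2)[CH2:2][CH2:8]1`, the aldehyde carbon C5 carries a double bond to O4 and stands next to C9. C9 bears a methyl group and a double bond to the methylene end C8. In the second molecule, C3 carries a furan ring, attached through the ring carbon next to the ring oxygen, and a double bond to the methylene end C2. The step drawn here, read from left to right, is a hetero-Diels-Alder reaction of a heterodiene with an alkene. Two bonds form, C8-C2 and O4-C3. C9-C5 rises to a double bond. C8-C9 drops to a single bond, C5-O4 drops to a single bond and C2-C3 drops to a single bond. The product ring holds six atoms, O4, C5, C9, C8, C2 and C3, with the methyl group on C9 and the furan ring on C3; the furan ring itself is drawn alike on both sides. At the transition state the reacting atoms form a ring of six atoms, and the path is the endo one.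

How high does this saddle point lie above the two separated molecules? How much does that number depend on the method applied to the same structures, and how much on a surrounding solvent? Where does the step end?

A barrier needs a stated convention. The setting, unless another is named: electronic energy, ωB97M-V/def2-TZVP//B3LYP-D3(BJ)/def2-SVP, the gas phase, with a barrier measured from the separated molecules. The calculation finds a barrier of 24.6 kcal/mol at ωB97M-V/def2-TZVP//B3LYP-D3(BJ)/def2-SVP in the gas phase, in electronic energy, above the separated molecules.

What becomes of this number when the structures stay as they are and only the method of the energy changes? One set of structures, the saddle point and the minima on both sides as optimised at B3LYP-D3(BJ)/def2-SVP, gives a barrier in electronic energy above the separated molecules in the gas phase of 15.0 kcal/mol at B3LYP-D3(BJ)/def2-SVP, 14.2 kcal/mol at B3LYP-D3(BJ)/6-31G(d), 16.7 kcal/mol at PBE0-D3(BJ)/def2-TZVP, 23.8 kcal/mol at ωB97X-D/def2-TZVP and 24.6 kcal/mol at ωB97M-V/def2-TZVP. How far does each value stand from the one belonging to the optimisation itself? Set against B3LYP-D3(BJ)/def2-SVP, B3LYP-D3(BJ)/6-31G(d)//B3LYP-D3(BJ)/def2-SVP moves the barrier, counted from the separated molecules, by 0.8 kcal/mol: the two values count as about the same; both barriers are in electronic energy in the gas phase. Next, set against B3LYP-D3(BJ)/def2-SVP, PBE0-D3(BJ)/def2-TZVP//B3LYP-D3(BJ)/def2-SVP raises the barrier, counted from the separated molecules, by 1.7 kcal/mol; both barriers are in electronic energy in the gas phase. Then, set against B3LYP-D3(BJ)/def2-SVP, ωB97X-D/def2-TZVP//B3LYP-D3(BJ)/def2-SVP raises the barrier, counted from the separated molecules, by 8.8 kcal/mol; both barriers are in electronic energy in the gas phase.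

Two solvents, each in two continuum models, come last. At B3LYP-D3(BJ)/def2-SVP, in electronic energy, a conductor-like polarizable continuum model of acetonitrile in place of the gas phase moves the barrier, counted from the separated molecules, by 0.4 kcal/mol: the two values count as about the same. In the same solvent, at B3LYP-D3(BJ)/def2-SVP, in electronic energy, the SMD (solvation model based on density) continuum model of acetonitrile in place of the gas phase moves the barrier, counted from the separated molecules, by 0.1 kcal/mol: the two values count as about the same. Turning to the other solvent, at B3LYP-D3(BJ)/def2-SVP, in electronic energy, a conductor-like polarizable continuum model of toluene in place of the gas phase moves the barrier, counted from the separated molecules, by 0.3 kcal/mol: the two values count as about the same. With its second model, at B3LYP-D3(BJ)/def2-SVP, in electronic energy, the SMD (solvation model based on density) continuum model of toluene in place of the gas phase moves the barrier, counted from the separated molecules, by 0.2 kcal/mol: the two values count as about the same.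

Past the saddle point, the path reaches the closed ring. The step ends with a reaction energy of -22.4 kcal/mol at ωB97M-V/def2-TZVP//B3LYP-D3(BJ)/def2-SVP in the gas phase, in electronic energy, between the minima at the two ends of the path. The calculation also has a reaction energy of -20.1 kcal/mol at B3LYP-D3(BJ)/def2-SVP in the gas phase, in electronic energy, between the minima at the two ends of the path.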